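The bonds to be made and broken are read from the reaction as drawn: `C/[N+:7]([CH2-:1])=[CH:8]/C#N.CO/[CH:5]=[CH:2]/C>>CO[C@@H:5]1[C@H:8](C#N)[N:7](C)[CH2:1][C@H:2]1C`. As drawn, from left to right, this step is a 1,3-dipolar cycloaddition of an azomethine ylide to an alkene. Two bonds form, C8-C5 and C1-C2, and every heavy atom of both molecules reappears in the product. The ylide, `C/[N+:7]([CH2-:1])=[CH:8]/C#N`, presents three reacting atoms in a chain: C1, N7 and C8. C1 is a methylene end with two hydrogens and the formal negative charge. N7 carries the formal positive charge and a methyl group, and it is drawn with a double bond to C8. C8 bears one hydrogen and the cyano group. The alkene, `CO/[CH:5]=[CH:2]/C`, presents two reacting atoms joined by a double bond. C5 bears one hydrogen and the methoxy group, attached through its oxygen; C2 bears one hydrogen and a methyl group. As drawn, the methoxy and methyl groups stand on opposite sides of that double bond. By the labels, the cyano-bearing carbon C8 bonds to the methoxy-bearing carbon C5, and the methylene end C1 bonds to the methyl-bearing carbon C2. C5-C2 and N7-C8 each drop to a single bond. In the product, `CO[C@@H:5]1[C@H:8](C#N)[N:7](C)[CH2:1][C@H:2]1C`, the two new bonds close a five-membered ring of N7, C1, C2, C5 and C8. C8 keeps the cyano group, C5 the methoxy group, C2 and N7 their methyl groups, and the formal charges on N7 and C1 are gone. The ring carbons C2, C5 and C8 are stereocentres as drawn. The transition state of this step has the endo shape. Endo and exo go by the alkene's methyl group here, and not by its ether group. On geometries from B3LYP-D3(BJ)/def2-SVP throughout: electronic energies in the gas phase, with barriers from the separated molecules. From B3LYP-D3(BJ)/def2-SVP to B3LYP-D3(BJ)/def2-TZVP this step's barrier goes from 2.0 kcal/mol to 5.5 kcal/mol: by +3.5 kcal/mol. That move has a median of +3.4 kcal/mol in its class (61 steps computed alike) and runs from +2.9 kcal/mol to +4.0 kcal/mol in eight of ten: this step lies inside that span. For a next step of this class computed alike: add the class's median to the barrier at B3LYP-D3(BJ)/def2-SVP and allow for 0.6 kcal/mol: so near the sum came to the barrier at B3LYP-D3(BJ)/def2-TZVP in eight of ten or more of these steps. For this step the sum is 5.4 kcal/mol and the barrier at B3LYP-D3(BJ)/def2-TZVP 5.5 kcal/mol: 0.1 kcal/mol apart, within the allowance.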